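I start with the drawing, `COc1cccc([C:9]2=[CH:7][C@H:4]3[CH:5]=[CH:6][C@@H:1]2O3)c1`. It is a bicycle with two bridgeheads, C1 and C4. One oxygen links them. Two carbon bridges link them as well. One bridge is C5 and C6, with a double bond between them and only hydrogen on each. C5 is bonded to C4, and C6 is bonded to C1. The other bridge is C7 and C9, also joined by a double bond. C7 is bonded to C4 and carries hydrogen. C9 is bonded to C1 and carries the aryl group, a phenyl ring with a methoxy group meta to the attachment point. So the only substituent of the skeleton sits on a reacting atom. The oxygen lies in two five-membered rings, one through each carbon bridge. Either ring can become a furan if the other bridge departs.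

That is the fork, and I write down both branches. On path 2, C4-C7 and C1-C9 break: `COc1cccc([C:9]2=[CH:7][C@@H:4]3O[C@H:1]2[CH:6]=[CH:5]3)c1>>COc1cccc([C:9]#[CH:7])c1.o1[cH:4][cH:5][cH:6][cH:1]1`. The aryl group departs with the alkyne. The furan keeps C1, C4, C5, C6 and the oxygen, and it carries no substituent. On path 1, C4-C5 and C1-C6 break: `COc1cccc([C:9]2=[CH:7][C@@H:4]3O[C@H:1]2[CH:6]=[CH:5]3)c1>>COc1cccc(-[c:9]2[cH:7][cH:4]o[cH:1]2)c1.[CH:5]#[CH:6]`. Acetylene departs. The furan keeps C1, C4, C7, C9 and the oxygen, and the aryl group stays on C9. Two bonds break on each path.

What would someone expect from these structures alone? The forecaster reasoned that both paths would gain the same kind of ring, so the substituent would have to make the difference. The forecaster pictured C9 taking on partial radical or carbanionic character as C1-C9 stretched. The aryl ring was thought to spread that character. The forecaster argued that the ring would also conjugate with the forming alkyne along the whole path. On path 1 the aryl group would be a spectator, and acetylene would offer no such help. The forecaster expected that path 2 would have the lower barrier.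

Barriers are counted from the reactant at its lowest located minimum; unless something else is named they are given in electronic energy, in the gas phase, at ωB97M-V/def2-TZVP//B3LYP-D3(BJ)/def2-SVP. On the two barriers, the blind forecast that path 2 would have the lower barrier does not hold: the barrier in electronic energy above the reactant at its lowest located minimum at ωB97M-V/def2-TZVP//B3LYP-D3(BJ)/def2-SVP in the gas phase on path 1, 41.9 kcal/mol, and that on path 2, 41.9 kcal/mol, are about the same.

I still want to see the saddle points themselves. Bond orders are Wiberg bond orders in the IAO basis, at B3LYP-D3(BJ)/def2-SVP. I begin with path 2. Its saddle point has 1.95 Å for C4-C7 and 2.36 Å for C1-C9 at the transition state of path 2. C4-C7 has made 48% of its change in bond order, and C1-C9 has made 69% of its change in bond order. Now I compare the two bonds of this path directly: at the transition state of path 2, C1-C9 is further along than C4-C7.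

I turn to path 1 and the other bridge. Its saddle point has 2.23 Å for C4-C5 and 2.10 Å for C1-C6 at the transition state of path 1. C4-C5 has made 63% of its change in bond order, and C1-C6 has made 57% of its change in bond order.

Where does each saddle point sit along its own path? The transition state is central in both paths.

Back to the two barriers, side by side. The barrier in electronic energy above the reactant at its lowest located minimum at ωB97M-V/def2-TZVP//B3LYP-D3(BJ)/def2-SVP in the gas phase of path 2 and that of path 1 lie 0.0 kcal/mol apart, which counts as about the same. Path 2 and path 1 lie too close to name a winner.

One more comparison remains. The barrier in electronic energy above the reactant at its lowest located minimum at B3LYP-D3(BJ)/def2-SVP in the gas phase on path 2, 35.5 kcal/mol, is lower than that on path 1, 37.2 kcal/mol.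

Last come the two product sides. The reaction energy in electronic energy between the separate, relaxed molecules of the two sides at ωB97M-V/def2-TZVP//B3LYP-D3(BJ)/def2-SVP in the gas phase on path 1, 16.6 kcal/mol, is higher than that on path 2, 14.2 kcal/mol.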